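`C1C[N+:8]([O-:1])=[CH:6]C1.C[N:7]=[CH2:4]`

Start with the bonds you have to make, C6-N7 and O1-C4, and find them in the reaction as drawn: `C1C[N+:8]([O-:1])=[CH:6]C1.C[N:7]=[CH2:4]>>C[N:7]1[C@@H:6]2CCC[N:8]2[O:1][CH2:4]1`. The step drawn here, read from left to right, is a 1,3-dipolar cycloaddition of a nitrone to an imine. What does each molecule bring? On the left you have a five-membered cyclic nitrone: N8 and C6 are joined by a double bond, C6 carries one hydrogen, and O1, bonded to N8, has the formal negative charge against the positive charge on N8. The other molecule is an imine, with a methyl group on N7 and a methylene end at C4. Which bonds break? None outright, as drawn: C6-N8 drops to a single bond, and N7-C4 drops to a single bond. In the product, C6 is a stereocentre holding N7, N8, a ring carbon and one hydrogen; C4 stands between N7 and O1, and you find no formal charges. Nothing was optimised in a solvent model: the gas-phase geometries are kept, and the energy in such a model is computed on them as they are; barriers are told in electronic energy, at B3LYP-D3(BJ)/def2-SVP; as its zero a barrier has the separated molecules. For this step the calculation gives a barrier of 9.6 kcal/mol in a conductor-like polarizable continuum model of acetonitrile and of 8.7 kcal/mol in the SMD (solvation model based on density) continuum model of acetonitrile; that makes a shift of -0.9 kcal/mol. In the class as counted, 65 steps, this change of model moves the barrier by -1.1 kcal/mol in the median; -1.7 kcal/mol to -0.6 kcal/mol covers eight of ten steps; this step is one of the counted; it lies within that span. Where a further step of this class comes in, to get the barrier in the SMD model of acetonitrile, take 1.1 kcal/mol off the one in the conductor-like model of acetonitrile; the margin on that is 0.6 kcal/mol, the farthest that the span runs from its median; the margin speaks of the shift alone and leaves open whether either model is right; more than half of the median shift is margin here (0.6 kcal/mol of 1.1 kcal/mol): the direction carries to a further step, the size much less so. On the present step 9.6 kcal/mol less 1.1 kcal/mol comes out at 8.5 kcal/mol; the barrier computed in the SMD model of acetonitrile is 8.7 kcal/mol, and that leaves 0.2 kcal/mol, inside the margin; the barrier in the conductor-like model of acetonitrile, left as it is, lies 0.9 kcal/mol from the value computed in the SMD model of acetonitrile.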